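`F[B-:5](F)([CH2:2][CH:7]=[CH2:1])[N+:6](CC1CC1)=[CH2:4]`

Notes on this one, for later. Look at B5 in the drawing: it carries two fluorine atoms, the allyl group through C2, and N6, and it has the formal negative charge. N6 has the formal positive charge, a cyclopropylmethyl group and a double bond to the methylene carbon C4. The allyl double bond is C1-C7, with C1 as its terminal methylene. Read along the atoms: C1, C7, C2, B5, N6, C4 make a chain whose two ends are C1 and C4.

The step as drawn: `F[B-:5](F)([CH2:2][CH:7]=[CH2:1])[N+:6](CC1CC1)=[CH2:4]>>F[B:5](F)[N:6](CC1CC1)[CH2:4][CH2:1][CH:7]=[CH2:2]`

As drawn, from left to right, this step is a transfer of the allyl group from boron to the imine carbon within the adduct of an allylborane with an imine, over a ring of six, giving an aminoborane.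

Bookkeeping from the two sides: C1-C4 forms and C2-B5 breaks. C7-C2 rises to a double bond, C1-C7 drops to a single bond, and N6-C4 drops to a single bond. On the right-hand side the formal charges are gone. At the saddle point the reacting atoms form a ring of six, a chair.

The saddle point and the minima on both sides were optimised at B3LYP-D3(BJ)/def2-SVP in the gas phase; every other level here is a single point on those geometries. Open for me: how high is the barrier, and how far does its number differ from level to level? And what energy separates reactant and product? Here the level is B3LYP-D3(BJ)/def2-SVP in the gas phase, energies are told in electronic energy and a barrier is measured from the reactant at its lowest located minimum, save where something else is named.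

Shifts to begin with, starting from the geometry's own level. Set against B3LYP-D3(BJ)/def2-SVP, B3LYP/6-31G(d)//B3LYP-D3(BJ)/def2-SVP moves the barrier, counted from the reactant at its lowest located minimum, by 0.6 kcal/mol: the two values count as about the same; both barriers are in electronic energy in the gas phase. Now the next single point. Set against B3LYP-D3(BJ)/def2-SVP, ωB97X-D/6-311+G(d,p)//B3LYP-D3(BJ)/def2-SVP raises the barrier, counted from the reactant at its lowest located minimum, by 2.8 kcal/mol; both barriers are in electronic energy in the gas phase.

Then the barriers themselves, in that same order. The barrier in electronic energy above the reactant at its lowest located minimum in the gas phase, always with the saddle point and the minima on both sides as optimised at B3LYP-D3(BJ)/def2-SVP, comes to 5.6 kcal/mol at B3LYP-D3(BJ)/def2-SVP, 6.2 kcal/mol at B3LYP/6-31G(d) and 8.4 kcal/mol at ωB97X-D/6-311+G(d,p).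

Now the reaction energies. The step comes out with a -23.2 kcal/mol reaction energy at B3LYP-D3(BJ)/def2-SVP in the gas phase, in electronic energy, between the reactant and the product, each at its lowest located minimum. The first single point gives a -24.7 kcal/mol reaction energy at B3LYP/6-31G(d)//B3LYP-D3(BJ)/def2-SVP in the gas phase, in electronic energy, between the reactant and the product, each at its lowest located minimum. The second carries a -24.7 kcal/mol reaction energy at ωB97X-D/6-311+G(d,p)//B3LYP-D3(BJ)/def2-SVP in the gas phase, in electronic energy, between the reactant and the product, each at its lowest located minimum.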